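In `C/[N+:6]([CH2-:9])=[CH:7]/[C:8](C)=O.C1CC1[C:4]#[CH:3]>>C[N:6]1[CH2:9][CH:3]=[C:4](C2CC2)[C@@H:7]1[C:8](C)=O` the bonds to be made are C7-C4 and C9-C3. The step drawn here, read from left to right, is a 1,3-dipolar cycloaddition of an azomethine ylide to an alkyne. No bond is drawn as breaking outright. The ylide is a chain of three atoms: C9, a methylene end with a formal negative charge; N6, with a formal positive charge and a methyl group; and C7, joined to N6 by a double bond and carrying one hydrogen and an acetyl group through its carbonyl carbon C8. The alkyne is terminal: C3 bears a hydrogen, and C4 bears a cyclopropyl group. The drawing joins the substituted alkyne carbon C4 to the acetyl-bearing C7, and the terminal C3 to the methylene C9. C4-C3 drops from a triple to a double bond, and the carbon-nitrogen double bond at C7 drops to a single bond. The product is a neutral five-membered ring of N6, C9, C3, C4 and C7, in which C7 is a stereocentre, drawn as one configuration. All barriers rest on electronic energies from B3LYP-D3(BJ)/def2-SVP; every barrier is taken from the separated molecules; the structures are the gas-phase ones throughout, and a solvent model is laid on them in single-point calculations. The barrier of this step is 2.9 kcal/mol in the gas phase, 5.8 kcal/mol in a conductor-like polarizable continuum model of acetonitrile, a shift of +2.9 kcal/mol with the change of medium. Across the 208 steps counted in this class, the same change of medium shifts the barrier by +2.6 kcal/mol in the median, and by +1.9 kcal/mol to +3.3 kcal/mol in eight of ten; this step, itself not counted, lies within that span. Should a further step of the class come up, add 2.6 kcal/mol to its barrier in the gas phase to estimate the one in the conductor-like model of acetonitrile, the margin being 0.7 kcal/mol, the farthest that the span runs from its median; the margin is on the shift alone, not on how true the continuum model is. Carried out on this step, the rule gives 2.9 kcal/mol plus 2.6 kcal/mol, that is 5.5 kcal/mol, while the conductor-like model of acetonitrile gives 5.8 kcal/mol, so that 0.3 kcal/mol lies between the two, inside the margin; had nothing been added, 2.9 kcal/mol would lie between the two.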